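Student: In `C[O:4][CH2:2][C@:3](C)(N)[CH2:8]N>>C[O:4][C@:3](C)(N)[CH2:2][CH2:8]N`, which bonds have to be made and broken, and how far does the barrier depend on how it is computed?

Tutor: C2-C8 forms, C3-O4 forms, C3-C8 breaks and C2-O4 breaks. The steps classed with this one are steps that start from one molecule, taken from two public data sets and computed anew; they share one pattern of bonds with it: a carbon-carbon bond forms, a carbon-oxygen bond forms, a carbon-carbon bond breaks and a carbon-oxygen bond breaks. Membership goes by the changing bonds and by which of them share an atom, not by what else the molecule bears; the largest member has 10 non-hydrogen atoms.

The reactant is an open-chain ether with two primary amino groups. Its oxygen, O4, bears a methyl group and is bonded to C2, a methylene carbon. C2 is bonded to C3, a stereocentre that also carries a methyl group, an amino group and a second methylene carbon, C8. C8 bears the other amino group. Among the reacting atoms, C2 and C8 each bear two hydrogens, and C3 bears none. At the saddle point C2, C3, O4 and C8 form a ring of four atoms.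

The product is an isomer of the reactant. Two groups have traded places between C2 and C3: the methoxy group now stands on C3, beside the methyl and amino groups, and C8 with its amino group now stands on C2. The new bond from C2 to C8 gives a two-carbon chain that runs from C3 to the amino group on C8.

On geometries from B3LYP-D3(BJ)/def2-SVP throughout: electronic energies in the gas phase, with barriers from the minimum at the reactant end of the path. -1.1 kcal/mol: by so much this step's barrier moves from M06-2X/def2-TZVP, 88.3 kcal/mol, to ωB97M-V/def2-TZVP, 87.2 kcal/mol. In its class, 95 steps computed alike, the same change comes to -1.0 kcal/mol in the median and to between -2.8 kcal/mol and -0.1 kcal/mol in eight of ten: this step lies inside that span. The class's median move, -1.0 kcal/mol, is smaller than the allowance, so it is the allowance that counts; what carries over to a next step computed alike is the barrier at M06-2X/def2-TZVP plus the class's median, with an allowance of 1.8 kcal/mol, as an estimate of the barrier at ωB97M-V/def2-TZVP: the sum lay that near in eight of ten or more of the steps counted. With nothing added this step's barriers at M06-2X/def2-TZVP and at ωB97M-V/def2-TZVP lie 1.1 kcal/mol apart; the sum with the median, 87.3 kcal/mol, is 0.1 kcal/mol off, within the allowance. This step is one of the 95 steps counted.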